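The one bond to be made in `Fc1cc(F)cc([C:2](=[CH2:6])[N-:4][N+:5]#[C:8]c2ccccc2)c1>>Fc1cc(F)cc([C:2]2=[N:4][N:5]=[C:8](c3ccccc3)[CH2:6]2)c1` is C8-C6, and no bond has to break outright. C8 carries the phenyl ring and is triple-bonded to N5, which bears the formal positive charge; N4 bears the formal negative charge and is joined to N5 and to C2; C2 carries the difluorophenyl ring and is double-bonded to the methylene end C6. Joining C6 to C8 closes a ring of five atoms: C2, N4, N5, C8 and C6. In the drawn product, C2-C6 drops to a single bond. N4-C2 rises to a double bond. C8-N5 drops from a triple to a double bond, and both formal charges are gone. The step drawn here, read from left to right, is a 1,5-electrocyclisation of an N-vinyl nitrile imine.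

Three questions are open. How high is the barrier to this closure? From which point is it counted? How far does the number move when the same structures are taken to another level of theory?

Barriers are counted from the reactant at its lowest located minimum; unless something else is named they are given in electronic energy, in the gas phase, at ωB97M-V/def2-TZVP//B3LYP-D3(BJ)/def2-SVP. The calculation assigns the closure of C8-C6 a barrier of 13.3 kcal/mol in electronic energy above the reactant at its lowest located minimum at ωB97M-V/def2-TZVP//B3LYP-D3(BJ)/def2-SVP in the gas phase. Any such number depends on its zero. The path from the saddle point ends on the reactant side in a minimum, and this minimum is a starting point of its own. A second count begins there and comes to a barrier of 13.3 kcal/mol in electronic energy above the minimum at the reactant end of the path at ωB97M-V/def2-TZVP//B3LYP-D3(BJ)/def2-SVP in the gas phase.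

The level is the next thing to vary. The geometries stay as they are, and only the electronic energy on them is taken anew. On the geometries optimised at B3LYP-D3(BJ)/def2-SVP, the saddle point's and those of the minima on both sides, the barrier in electronic energy above the reactant at its lowest located minimum in the gas phase comes to 16.5 kcal/mol at B3LYP-D3(BJ)/def2-SVP, 16.7 kcal/mol at M06-2X/6-311+G(d,p), 18.2 kcal/mol at M06-2X/def2-TZVP, 16.6 kcal/mol at ωB97X-D/def2-SVP and 13.3 kcal/mol at ωB97M-V/def2-TZVP. Each value can then be held against the level on which the geometries were optimised. In the first comparison, going from B3LYP-D3(BJ)/def2-SVP to M06-2X/6-311+G(d,p)//B3LYP-D3(BJ)/def2-SVP, in electronic energy in the gas phase, moves the barrier, counted from the reactant at its lowest located minimum, by 0.2 kcal/mol, which counts as about the same. In the second, going from B3LYP-D3(BJ)/def2-SVP to M06-2X/def2-TZVP//B3LYP-D3(BJ)/def2-SVP, in electronic energy in the gas phase, raises the barrier, counted from the reactant at its lowest located minimum, by 1.7 kcal/mol. In the third, going from B3LYP-D3(BJ)/def2-SVP to ωB97X-D/def2-SVP//B3LYP-D3(BJ)/def2-SVP, in electronic energy in the gas phase, moves the barrier, counted from the reactant at its lowest located minimum, by 0.1 kcal/mol, which counts as about the same.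

Where does the step lead? The product is the neutral ring `Fc1cc(F)cc([C:2]2=[N:4][N:5]=[C:8](c3ccccc3)[CH2:6]2)c1`, with C2 and C8 each double-bonded to a ring nitrogen and C6 as its methylene member. The step has a -41.4 kcal/mol reaction energy in electronic energy between the minima at the two ends of the path at B3LYP-D3(BJ)/def2-SVP in the gas phase. The ring closure shows a -51.8 kcal/mol reaction energy in electronic energy between the minima at the two ends of the path at ωB97M-V/def2-TZVP//B3LYP-D3(BJ)/def2-SVP in the gas phase.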